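`COC(=O)[C@H:7]1[CH2:8][C:5](=O)[O:1]1>>COC(=O)[CH:7]=[CH2:8].O=[C:5]=[O:1]`

`O=[C:5]1[CH2:8][C@H:7](c2ccc(Br)cc2)[O:1]1>>O=[C:5]=[O:1].Brc1ccc([CH:7]=[CH2:8])cc1`

As drawn, from left to right, either reaction is a loss of carbon dioxide from a beta-lactone ([2+2] cycloreversion to an alkene).

What stays the same in both: a four-membered ring of O1, C5, C8 and C7. C5 is the carbonyl carbon of the ring and carries the exocyclic oxygen, O1 is the ring oxygen joining C5 to C7, C8 is a methylene, and C7 has one hydrogen and one substituent. Two bonds break, C8-C5 and C7-O1, and no bond forms between atoms that were apart. C8-C7 rises to a double bond. O1-C5 rises to a double bond as well, and C5 ends up with two double bonds to oxygen.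

The one change is the substituent on C7. In the methoxycarbonyl member it is an ester group, attached through its carbonyl carbon, with a methyl group on its single-bonded oxygen. In the 4-bromophenyl member it is a benzene ring, attached through one ring carbon, with bromine at the para carbon. Either way the group sits directly on C7, an atom that loses its bond to O1.

One product is carbon dioxide in both. The other is a terminal alkene with a methylene at C8 and the substituent still on C7: the ester group for the methoxycarbonyl member, the bromine-bearing ring for the 4-bromophenyl member.

For either member a barrier is the height above the reactant at its lowest located minimum; both media use one set of geometries, optimised in the gas phase; gaps of 1.0 kcal/mol or less are left uncalled; all barriers here are electronic energies from one level, B3LYP-D3(BJ)/def2-SVP.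

In the gas phase one finds a barrier of 39.0 kcal/mol for the methoxycarbonyl member and of 32.0 kcal/mol for the 4-bromophenyl member, a gap of 7.0 kcal/mol with the 4-bromophenyl member as the lower.

The methoxycarbonyl member comes to a barrier of 38.7 kcal/mol in a conductor-like polarizable continuum model of acetonitrile, the 4-bromophenyl member to one of 26.2 kcal/mol; the gap is 12.5 kcal/mol, and the lower barrier is the 4-bromophenyl member's.

From the gas phase to the conductor-like model of acetonitrile the methoxycarbonyl member's barrier moves by -0.3 kcal/mol and the 4-bromophenyl member's by -5.8 kcal/mol: the gap (the 4-bromophenyl member's barrier less the methoxycarbonyl member's) goes from -7.0 kcal/mol to -12.5 kcal/mol and so moves by 5.5 kcal/mol.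

With 196 pairs of 106 reactions of this class counted, a barrier's move has a median size of 4.3 kcal/mol, a gap's move one of 1.4 kcal/mol, and eight of ten gaps move by no more than 3.1 kcal/mol; the order that is called in the gas phase, in 151 pairs, stands in the conductor-like model of acetonitrile in 140, is turned round in none and is too close to call in 11; this pair is one of those counted.

With a further pair of the class in view, take the gap in the gas phase as the estimate of the gap in the conductor-like model of acetonitrile, usually to within 3.1 kcal/mol; a barrier by itself moves by 4.3 kcal/mol in the median, at least twice as far as a gap (1.4 kcal/mol); none of these numbers says how accurate the continuum model is.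

This pair's gap moves by 5.5 kcal/mol, beyond the allowance of 3.1 kcal/mol; the 4-bromophenyl member has the lower barrier in the gas phase and in the conductor-like model of acetonitrile alike: the order holds.

How often such an estimate holds was counted on some computed cases of the class; for further cases it may hold less often.

The gas-phase barriers are better taken from ωB97M-V/def2-TZVP, which on the same geometries gives 44.8 kcal/mol for the methoxycarbonyl member and 39.2 kcal/mol for the 4-bromophenyl member.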